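The question is how high the barrier of this step stands at each of five levels of theory, and what its reaction energy comes to: `C/[CH:8]=[CH:4]/[CH2:9][SiH:7](C)C>>C[C@@H:8]([CH:4]=[CH2:9])[SiH:7](C)C`.

In the reactant, the methylene carbon C9 carries the silicon atom Si7, which also holds one hydrogen and two methyl groups. C9 is bonded to C4, and C4 is double-bonded to C8, which bears a methyl group. In the product, Si7 is bonded to C8, next to that same methyl group, and C4 and C9 make up a terminal vinyl group. So Si7-C8 forms and Si7-C9 breaks in the same step, while C9-C4 rises to a double bond and C4-C8 drops to a single bond. As drawn, from left to right, this step is a 1,3-silyl shift of an allylsilane.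

The saddle point and the minima on both sides were optimised at B3LYP-D3(BJ)/def2-SVP in gas phase, and every other level named here is a single point on those structures. How high is the barrier on these structures? How far does the number differ from one level to the next? Unless something else is named, an energy here is an electronic energy at B3LYP-D3(BJ)/def2-SVP in the gas phase, and a barrier is counted from the reactant at its lowest located minimum.

For the geometry's own level, the calculation gives a 51.4 kcal/mol barrier in electronic energy above the reactant at its lowest located minimum at B3LYP-D3(BJ)/def2-SVP in the gas phase. The single point with an older pairing of functional and basis set yields a 52.8 kcal/mol barrier in electronic energy above the reactant at its lowest located minimum at B3LYP/6-31G(d)//B3LYP-D3(BJ)/def2-SVP in the gas phase. Another functional then gives a 52.3 kcal/mol barrier in electronic energy above the reactant at its lowest located minimum at ωB97X-D/6-311+G(d,p)//B3LYP-D3(BJ)/def2-SVP in the gas phase. The same functional in a second basis set gives a 50.5 kcal/mol barrier in electronic energy above the reactant at its lowest located minimum at ωB97X-D/def2-TZVP//B3LYP-D3(BJ)/def2-SVP in the gas phase. The remaining single point, in that second basis set with a further functional, yields a 49.3 kcal/mol barrier in electronic energy above the reactant at its lowest located minimum at ωB97M-V/def2-TZVP//B3LYP-D3(BJ)/def2-SVP in the gas phase.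

What separates the two ends of the step? The geometry's own level has a reaction energy in electronic energy between the separate, relaxed molecules of the two sides at B3LYP-D3(BJ)/def2-SVP in the gas phase that comes to 3.6 kcal/mol. Next in the same order stands a reaction energy in electronic energy between the separate, relaxed molecules of the two sides at B3LYP/6-31G(d)//B3LYP-D3(BJ)/def2-SVP in the gas phase that comes to 5.0 kcal/mol. The third level has a reaction energy in electronic energy between the separate, relaxed molecules of the two sides at ωB97X-D/6-311+G(d,p)//B3LYP-D3(BJ)/def2-SVP in the gas phase that comes to 3.3 kcal/mol. The fourth level has a reaction energy in electronic energy between the separate, relaxed molecules of the two sides at ωB97X-D/def2-TZVP//B3LYP-D3(BJ)/def2-SVP in the gas phase that comes to 3.6 kcal/mol. The fifth level has a reaction energy in electronic energy between the separate, relaxed molecules of the two sides at ωB97M-V/def2-TZVP//B3LYP-D3(BJ)/def2-SVP in the gas phase that comes to 3.2 kcal/mol.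

How far, then, does each single point stand from the geometry's own level in the barrier? The levels come in the same order as before. For the opening one, set against B3LYP-D3(BJ)/def2-SVP, B3LYP/6-31G(d)//B3LYP-D3(BJ)/def2-SVP raises the barrier, counted from the reactant at its lowest located minimum, by 1.5 kcal/mol, both in electronic energy in the gas phase. For the next, set against B3LYP-D3(BJ)/def2-SVP, ωB97X-D/6-311+G(d,p)//B3LYP-D3(BJ)/def2-SVP moves the barrier, counted from the reactant at its lowest located minimum, by 0.9 kcal/mol, which counts as about the same, both in electronic energy in the gas phase. Then, set against B3LYP-D3(BJ)/def2-SVP, ωB97X-D/def2-TZVP//B3LYP-D3(BJ)/def2-SVP moves the barrier, counted from the reactant at its lowest located minimum, by 0.8 kcal/mol, which counts as about the same, both in electronic energy in the gas phase. Finally, set against B3LYP-D3(BJ)/def2-SVP, ωB97M-V/def2-TZVP//B3LYP-D3(BJ)/def2-SVP lowers the barrier, counted from the reactant at its lowest located minimum, by 2.1 kcal/mol, both in electronic energy in the gas phase.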